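What could the forecaster see? The drawing alone: `C[C:2]1=[CH:7][S:6][C:1](C)(C)[CH:4]=[CH:9]1>>C/[C:2]([CH:7]=[S:6])=[CH:9]/[CH:4]=[C:1](C)C`, with the bonds that change, the level, the medium and the question; it saw no number from any calculation. The ring has six atoms: S6, C7, C2, C9, C4 and C1. C1 is saturated and bears two methyl groups, C2 bears one methyl group, and double bonds join C2 to C7 and C4 to C9. S6-C1 breaks, so the ring opens; in the drawn product, double bonds join C7 to S6, C2 to C9 and C4 to C1. The step drawn here, read from left to right, is a six-electron ring opening of a 2H-thiopyran, in which the bond from sulfur to the saturated ring carbon breaks, to an open-chain thiocarbonyl compound with a cis middle double bond.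

What stayed out of sight were the quantities: how high the climb is, how long S6-C1 gets, and what the saddle point looks like. The forecaster reasoned that the new carbon-sulfur double bond would be weak compared with the single bond lost. The forecaster judged that the gain in conjugation would not make up the difference. The open form should then lie above the ring, and the transition state should then lie late. The forecaster pictured S6-C1 at that point as stretched well beyond a normal single bond, with the diene largely relocated. The two methyl groups on C1 should stabilise the developing alkene, and they should lower the barrier somewhat. The forecaster judged the opening to be harder than that of the oxygen analogue, and it settled on one figure for the barrier and one for the length.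

Those claims need testing, and what has to be known first is the height of the climb. The level is ωB97M-V/def2-TZVP//B3LYP-D3(BJ)/def2-SVP in the gas phase, the energies are given in electronic energy and a barrier is counted from the minimum at the reactant end of the path, unless something else is named. For the climb from the ring to the open chain, one set of structures, the saddle point and the minima on both sides as optimised at B3LYP-D3(BJ)/def2-SVP, gives a barrier in electronic energy above the minimum at the reactant end of the path in the gas phase of 24.2 kcal/mol at B3LYP-D3(BJ)/def2-SVP, 24.4 kcal/mol at B3LYP-D3(BJ)/def2-TZVP, 31.0 kcal/mol at M06-2X/def2-TZVP, 29.1 kcal/mol at PBE0-D3(BJ)/def2-TZVP and 32.4 kcal/mol at ωB97M-V/def2-TZVP. The blind forecast of 30.0 kcal/mol for the barrier in electronic energy above the minimum at the reactant end of the path at ωB97M-V/def2-TZVP//B3LYP-D3(BJ)/def2-SVP in the gas phase lies 2.4 kcal/mol under the calculated value.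

How much does a surrounding continuum matter? The barrier, counted from the reactant at its lowest located minimum, moves by 0.4 kcal/mol on the way from the gas phase into the SMD (solvation model based on density) continuum model of acetonitrile, at B3LYP-D3(BJ)/def2-SVP, in electronic energy: the two values count as about the same. The barrier, counted from the reactant at its lowest located minimum, moves by 0.3 kcal/mol on the way from the gas phase into the SMD (solvation model based on density) continuum model of toluene, at B3LYP-D3(BJ)/def2-SVP, in electronic energy: the two values count as about the same.

What lies at the far end of the path? The ring and the open chain are separated by a 25.2 kcal/mol reaction energy in electronic energy between the minima at the two ends of the path at ωB97M-V/def2-TZVP//B3LYP-D3(BJ)/def2-SVP in the gas phase.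

Is there one saddle point on the way, or does something intervene? The saddle point has a single imaginary frequency of 257i cm-1, and along the path the bonds change in one stage.

Now the breaking bond, and the plain question of distance. The calculation finds an S6-C1 distance of 1.86 Å at the reactant end of the path and an S6-C1 distance of 2.65 Å at the transition state. The forecast of 2.45 Å for S6-C1 is 0.20 Å shorter than the calculated value.

A distance is one measure; what has to be known next is how the electrons are shared. By bond order is meant the Wiberg bond order in the IAO basis, by charge the IAO charge, at B3LYP-D3(BJ)/def2-SVP. On the sulfur end of the breaking bond, the computed structures carry 0.15 e on S6 at the reactant end of the path and -0.07 e on S6 at the transition state. At the carbon end stand -0.01 e on C1 at the reactant end of the path and 0.12 e on C1 at the transition state.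

What has happened along the chain of atoms? The optimised saddle point shows S6-C7 with a bond order of 1.56, C1-C4 with a bond order of 1.47 and C9-C2 with a bond order of 1.42. Beside them stand C4-C9 with a bond order of 1.36 and C2-C7 with a bond order of 1.34.

And the breaking bond itself, how far has it come? The same structure has S6-C1 with a bond order of 0.27. S6-C1 has made 75% of its change in bond order. The blind forecast that the transition state would be late holds: this is a late transition state.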